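I start with the ring where the bonds change, and I write the step down as drawn: `CO/[CH:1]=[CH:8]/[CH:3]=[CH2:2].O=C(C1CC1)[CH:6]=[CH2:4]>>CO[C@@H:1]1[CH:8]=[CH:3][CH2:2][CH2:4][C@@H:6]1C(=O)C1CC1`. As drawn, from left to right, this step is a Diels-Alder reaction. At the saddle point the reacting atoms form a ring of six atoms: C1, C8, C3, C2, C4 and C6. I walk round it. Two bonds form, C2-C4 and C1-C6. C3-C8 rises to a double bond. C2-C3 drops to a single bond, and C8-C1 drops to a single bond. C4-C6 drops to a single bond as well. The methoxy group stays on C1, and the carbonyl group with its cyclopropyl ring stays on C6. The saddle point is endo, with the carbonyl group s-cis to the reacting C4-C6 double bond.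

Now I fix the geometry. The saddle point and the minima on both sides were optimised at B3LYP-D3(BJ)/def2-SVP. Every other level here is a single point on those structures. How high is this barrier? How far does the number differ from level to level? Which way does each shift go?

What follows is electronic energy at B3LYP-D3(BJ)/def2-SVP in the gas phase, with each barrier counted from the separated molecules, wherever nothing else is named.

I take the shifts first. For the first single point, going from B3LYP-D3(BJ)/def2-SVP to B3LYP/6-31G(d)//B3LYP-D3(BJ)/def2-SVP, in electronic energy in the gas phase, raises the barrier, counted from the separated molecules, by 10.9 kcal/mol. The next two levels share one functional and differ in basis set. With the first of them, going from B3LYP-D3(BJ)/def2-SVP to M06-2X/6-311+G(d,p)//B3LYP-D3(BJ)/def2-SVP, in electronic energy in the gas phase, raises the barrier, counted from the separated molecules, by 4.7 kcal/mol. With the second, going from B3LYP-D3(BJ)/def2-SVP to M06-2X/def2-TZVP//B3LYP-D3(BJ)/def2-SVP, in electronic energy in the gas phase, raises the barrier, counted from the separated molecules, by 6.4 kcal/mol. I commit to those and turn to the remaining two levels. Here, going from B3LYP-D3(BJ)/def2-SVP to PBE0-D3(BJ)/def2-TZVP//B3LYP-D3(BJ)/def2-SVP, in electronic energy in the gas phase, raises the barrier, counted from the separated molecules, by 1.2 kcal/mol. And for the final one, going from B3LYP-D3(BJ)/def2-SVP to ωB97X-D/6-311+G(d,p)//B3LYP-D3(BJ)/def2-SVP, in electronic energy in the gas phase, raises the barrier, counted from the separated molecules, by 5.8 kcal/mol.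

Now the barriers themselves, in that order. My starting point is a 6.3 kcal/mol barrier at B3LYP-D3(BJ)/def2-SVP in the gas phase, in electronic energy, above the separated molecules. Next I write down a 17.2 kcal/mol barrier at B3LYP/6-31G(d)//B3LYP-D3(BJ)/def2-SVP in the gas phase, in electronic energy, above the separated molecules. The paired levels come now, and the first of them has an 11.0 kcal/mol barrier at M06-2X/6-311+G(d,p)//B3LYP-D3(BJ)/def2-SVP in the gas phase, in electronic energy, above the separated molecules. Its partner has a 12.7 kcal/mol barrier at M06-2X/def2-TZVP//B3LYP-D3(BJ)/def2-SVP in the gas phase, in electronic energy, above the separated molecules. Then I note a 7.5 kcal/mol barrier at PBE0-D3(BJ)/def2-TZVP//B3LYP-D3(BJ)/def2-SVP in the gas phase, in electronic energy, above the separated molecules. The list closes with a 12.1 kcal/mol barrier at ωB97X-D/6-311+G(d,p)//B3LYP-D3(BJ)/def2-SVP in the gas phase, in electronic energy, above the separated molecules.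

One question is left. How much energy separates the two ends of the step? I record a -39.6 kcal/mol reaction energy at B3LYP-D3(BJ)/def2-SVP in the gas phase, in electronic energy, between the separate, relaxed molecules of the two sides and a -30.4 kcal/mol reaction energy at B3LYP/6-31G(d)//B3LYP-D3(BJ)/def2-SVP in the gas phase, in electronic energy, between the separate, relaxed molecules of the two sides. The paired levels give a -41.6 kcal/mol reaction energy at M06-2X/6-311+G(d,p)//B3LYP-D3(BJ)/def2-SVP in the gas phase, in electronic energy, between the separate, relaxed molecules of the two sides and a -39.3 kcal/mol reaction energy at M06-2X/def2-TZVP//B3LYP-D3(BJ)/def2-SVP in the gas phase, in electronic energy, between the separate, relaxed molecules of the two sides. The remaining two give a -43.1 kcal/mol reaction energy at PBE0-D3(BJ)/def2-TZVP//B3LYP-D3(BJ)/def2-SVP in the gas phase, in electronic energy, between the separate, relaxed molecules of the two sides and a -42.4 kcal/mol reaction energy at ωB97X-D/6-311+G(d,p)//B3LYP-D3(BJ)/def2-SVP in the gas phase, in electronic energy, between the separate, relaxed molecules of the two sides.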